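Which bonds are made and broken in `C[CH:5]=[N+:4]=[N-:6].O=[N+]([O-])c1ccc([C:7](c2ccccc2)=[S:9])cc1>>C[C@@H:5]1[N:4]=[N:6][C@@:7](c2ccccc2)(c2ccc([N+](=O)[O-])cc2)[S:9]1`, and what margin belongs on a further step of the same class?

Two new single bonds have to be made, C5-S9 and N6-C7, and the double bonds C5-N4 and S9-C7 each drop to a single bond. The step drawn here, read from left to right, is a 1,3-dipolar cycloaddition of a diazo compound to a thiocarbonyl group. The other way round in which these two partners could join is not computed here, so this calculation says nothing on which way round is preferred.

The left side holds two molecules. The diazo compound `C[CH:5]=[N+:4]=[N-:6]` is a chain of three atoms, C5, N4 and N6: C5 carries a methyl group and one hydrogen, N4 bears a formal positive charge, and N6, at the end of the chain, bears a formal negative charge. The thiocarbonyl partner `O=[N+]([O-])c1ccc([C:7](c2ccccc2)=[S:9])cc1` has C7 double-bonded to S9, and C7 carries two aryl rings, a plain phenyl ring and a phenyl ring with a nitro group para to C7.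

The right side holds one molecule, `C[C@@H:5]1[N:4]=[N:6][C@@:7](c2ccccc2)(c2ccc([N+](=O)[O-])cc2)[S:9]1`, with a five-membered ring of C5, N4, N6, C7 and S9. C5 has four single bonds, to the methyl carbon, its hydrogen, N4 and S9. C7 has four single bonds as well, to N6, S9 and the two aryl rings. N4 and N6 are joined by a double bond, and neither bears a formal charge. C5 and C7 are both drawn as stereocentres, each with its configuration specified.

Each reaction energy is taken between the separate, relaxed molecules of the two sides; both levels are run on one set of geometries, from B3LYP-D3(BJ)/def2-SVP; the comparison is of electronic energies in the gas phase. At B3LYP/def2-SVP this step's reaction energy is -17.4 kcal/mol; at B3LYP-D3(BJ)/def2-SVP it is -26.8 kcal/mol, a shift of -9.4 kcal/mol. In this class, with 71 steps counted, the shift has a median of -8.1 kcal/mol, eight of ten from -9.5 kcal/mol to -6.2 kcal/mol; this step is not among those counted; it lies inside that span. Given a further step of the class, the estimate of the reaction energy at B3LYP-D3(BJ)/def2-SVP is the value at B3LYP/def2-SVP less 8.1 kcal/mol, usually to within 1.9 kcal/mol, that span's farthest reach from its median; such a margin covers the move from one level to the other and says nothing of the error left at the second. Worked on this step, -17.4 kcal/mol less 8.1 kcal/mol makes -25.5 kcal/mol, where B3LYP-D3(BJ)/def2-SVP gives -26.8 kcal/mol, a gap of 1.3 kcal/mol, inside the margin.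

How often such an estimate holds was counted on some computed cases of the class; for further cases it may hold less often.

B3LYP-D3(BJ)/def2-SVP puts this step's reaction energy too high: on the same geometries ωB97M-V/def2-TZVP gives -34.5 kcal/mol.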